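On the left of `C/[N:7]=[C:3](\c1cccc(Cl)c1)[O:6][c:5]1ccccc1>>C[N:7]([C:3](c1cccc(Cl)c1)=[O:6])[c:5]1ccccc1`, the carbon C3 has three neighbours: a phenyl ring with a chlorine at its meta position, the oxygen O6, and the nitrogen N7, to which it is drawn with a double bond. N7 bears a methyl group and no hydrogen. O6 links C3 to an unsubstituted phenyl ring through that ring's ipso carbon, C5. The structure on the left is therefore an aryl imidate. On the right, O6 is doubly bonded to C3 and has no other neighbour, while N7 bears three carbon substituents: the methyl group, C3 and C5. This makes the product a tertiary amide. Both sides hold the same atoms and carry no formal charges, so the step is an isomerisation. The chlorinated ring stays on C3 and the methyl group stays on N7 in both drawings. The unsubstituted phenyl ring is what changes its place, and its six carbons appear intact on both sides. C3 is bonded to both O6 and N7 in both structures, so the chain O6, C3, N7 is present on each side of the arrow, and the phenyl ring passes from one end of that chain to the other. Atom by atom, C5 exchanges an oxygen neighbour for a nitrogen neighbour, O6 loses its second carbon neighbour, and N7 gains a third one. What the drawing leaves open is the energy of the path that joins the two structures. How high is the saddle point that separates them?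

No structure was relaxed in a solvent: each number there rests on single points at the gas-phase geometries and is set against the gas phase; energies are electronic, at B3LYP-D3(BJ)/def2-SVP, the barrier counted from the minimum at the reactant end of the path; 0.5 kcal/mol or less counts as about the same. The calculation assigns this rearrangement a barrier of 39.8 kcal/mol in the gas phase. Acetonitrile lowers the barrier by 1.3 kcal/mol in the conductor-like model and lowers it by 1.9 kcal/mol in SMD. Toluene lowers the barrier by 0.7 kcal/mol in the conductor-like model and lowers it by 1.4 kcal/mol in SMD. Of the two solvents in the conductor-like model, acetonitrile gives the lower barrier, by 0.6 kcal/mol. By charge is meant the IAO charge. The labelled atoms are the carbon C3, the oxygen O6, the nitrogen N7 and the ipso carbon C5 of the phenyl ring; at them C5-N7 forms, C5-O6 breaks, O6-C3 rises to a double bond and C3-N7 drops to a single bond. The labelled atoms bear about as much charge, whatever its sign, at the transition state as at the reactant end of the path. Of every 100 steps computed alike whose labelled atoms bear about as much charge, signs aside, at the transition state, acetonitrile in the conductor-like model lowers the barrier in 46, leaves it about the same in 36 and raises it in 18: this step is one of the 46 with the lower barrier; in SMD acetonitrile lowers this step's barrier.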